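`CC(=O)CC[C@@H]1[C@H]2CC[C:1](=[O:2])[C@@H](C(C)C)[C@@H]12.[IrH+:4]<-1<-2<-3<-45(<-[cH]6[cH]1[cH-]2[cH]3[cH]64)<-[NH2:3]CC[N:5]5S(=O)(=O)C`

The organic partner in your question is a cyclohexanone fused to a three-membered ring, and it is bound to the metal fragment by no drawn bond at all. Its carbonyl carbon C1 carries oxygen O2, the neighbouring ring carbon holds an isopropyl group, and the three-membered ring holds a chain ending in a methyl ketone. Here is the step you asked about: `CC(=O)CC[C@@H]1[C@H]2CC[C:1](=[O:2])[C@@H](C(C)C)[C@@H]12.[IrH+:4]<-1<-2<-3<-45(<-[cH]6[cH]1[cH-]2[cH]3[cH]64)<-[NH2:3]CC[N:5]5S(=O)(=O)C>>CC(=O)CC[C@@H]1[C@H]2CC[C@@H:1]([OH:2])[C@@H](C(C)C)[C@@H]12.[Ir+:4]<-1<-2<-3<-45([N:5](S(C)(=O)=O)CC[NH:3]5)<-[cH]5[cH-]4[cH]3[cH]2[cH]15`. The step is the reduction of a carbonyl group by an iridium hydride and the amine bound beside it. The chain ketone carries no labels, and the ring ketone C1-O2 does, which marks it as the reacting group. The structures and energies were obtained with a neural network potential, OrbMol v2. Now read the metal. The ligands on Ir4 at the start include cyclopentadienyl and a mesylated ethylenediamine. Ir4 also carries the hydrogen H4, N3 carries the hydrogen H3 beside a second hydrogen, and an ethylene bridge joins N3 to N5. As the drawing has it, C1-H4 and O2-H3 form, and Ir4-H4 and N3-H3 break. The whole is neutral, as the charges drawn on the metal and on its ring cancel. At the start and at the end the two drawn molecules lie together as a single complex. In the final drawing C1 is an alcohol carbon, O2 carries the former H3, and N3 keeps its remaining hydrogen.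

The drawing leaves several questions open. Do the hydride and the proton travel in step? What happens to the carbon-oxygen bond along the way? What do the metal-nitrogen bonds do? How much energy does the step need, and where does it end?

Follow the hydride first. Ir4-H4 is 1.60 Å in the first minimum and 1.89 Å at the saddle point. C1-H4 is 1.23 Å at the saddle and 1.10 Å in the second minimum. The angle Ir4-H4-C1 measures 156° in the transition state. Now turn to the proton. In the first minimum N3-H3 is 1.02 Å, at the transition state 1.20 Å. No length is given for O2-H3 in the transition structure, where the method is less sure. O2-H3 is 0.98 Å in the second minimum. Taken together, at the transition state the hydride lies nearer to carbon than to the metal but still bridges both, and the proton is on the move. The carbonyl group answers the next question. O2-C1 measures 1.33 Å at the saddle, against 1.22 Å in the first minimum and 1.42 Å in the second minimum. The metal's hold on its nitrogens comes after that. Ir4-N3 is 2.14 Å in the first minimum, 2.08 Å in the transition structure and 1.96 Å in the second minimum, and Ir4-N5 moves from 2.09 Å in the first minimum to 2.06 Å at the transition state and to 1.99 Å in the second minimum.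

Now for the energies. OrbMol v2 was fitted to ωB97M-V/def2-TZVPD, and a small network taught at this level on similar steps corrected its electronic energies. Zero-point energy is left out of the electronic energies, and a hydrogen moves in this step. The zero is the starting form, with gas-phase electronic energy. The path from the first minimum crosses a 25.2 kcal/mol barrier. The barrier is counted from one conformer and arrangement of the partners, and a lower one is not ruled out. The second minimum sits 10.7 kcal/mol above the first, and the same profile gives a barrier of 14.5 kcal/mol for the way back.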